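Bonds to make in `c1ccc([C:7]([CH:2]=[C:4]=[O:5])=[O:6])cc1.CS[C:3]#[CH:10]>>CS[c:3]1[c:4](=[O:5])[cH:2][c:7](-c2ccccc2)[o:6][cH:10]1`: O6-C10 and C4-C3; none breaks as drawn. Note to self, read the partners carefully. `[O:5]=[C:4]=[CH:2][C:7](=[O:6])c1ccccc1` carries the phenyl ring on C7; C7 is double-bonded to O6 and joined to C2, and C2 is double-bonded to C4, which is double-bonded to O5. `[CH:10]#[C:3]SC` has the methylthio group on C3 of the triple bond C3-C10, and C10 bears a hydrogen. So O6 joins C10, C4 joins C3, and O6, C7, C2, C4, C3 and C10 make a six-membered ring in the product. In the drawing, O6-C7 drops to a single bond, C2-C4 drops to a single bond, C7-C2 rises to a double bond, and C10-C3 drops to a double bond.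

The step drawn here, read from left to right, is a [4+2] cycloaddition of an alpha-oxoketene with an alkyne to a 4H-pyran-4-one.

The saddle point and the minima on both sides were optimised at B3LYP-D3(BJ)/def2-SVP in the gas phase; every other level is a single point on those structures. How high is the barrier at the geometry's own level? What does each other level give for this saddle point, and how large is each shift?

Barriers are counted from the separated molecules; unless something else is named they are given in electronic energy, in the gas phase, at B3LYP-D3(BJ)/def2-SVP. The optimised structures themselves have a barrier in electronic energy above the separated molecules at B3LYP-D3(BJ)/def2-SVP in the gas phase that comes to 14.6 kcal/mol. Now the single points, one functional after another, one basis set after another. Taking the dispersion term away gives a barrier in electronic energy above the separated molecules at B3LYP/def2-SVP//B3LYP-D3(BJ)/def2-SVP in the gas phase that comes to 22.0 kcal/mol. A new functional on the same basis set gives a barrier in electronic energy above the separated molecules at ωB97X-D/def2-SVP//B3LYP-D3(BJ)/def2-SVP in the gas phase that comes to 21.1 kcal/mol. Keeping that functional and changing the basis set gives a barrier in electronic energy above the separated molecules at ωB97X-D/def2-TZVP//B3LYP-D3(BJ)/def2-SVP in the gas phase that comes to 25.0 kcal/mol. A further basis set with it gives a barrier in electronic energy above the separated molecules at ωB97X-D/6-311+G(d,p)//B3LYP-D3(BJ)/def2-SVP in the gas phase that comes to 23.7 kcal/mol. The last level brings a barrier in electronic energy above the separated molecules at M06-2X/6-31G(d)//B3LYP-D3(BJ)/def2-SVP in the gas phase that comes to 20.2 kcal/mol.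

Now the reaction energies, in the same order. The geometry's own level has a reaction energy of -63.9 kcal/mol in electronic energy between the separate, relaxed molecules of the two sides at B3LYP-D3(BJ)/def2-SVP in the gas phase. The single points start with a reaction energy of -56.8 kcal/mol in electronic energy between the separate, relaxed molecules of the two sides at B3LYP/def2-SVP//B3LYP-D3(BJ)/def2-SVP in the gas phase. Next comes a reaction energy of -64.6 kcal/mol in electronic energy between the separate, relaxed molecules of the two sides at ωB97X-D/def2-SVP//B3LYP-D3(BJ)/def2-SVP in the gas phase. Then there is a reaction energy of -56.1 kcal/mol in electronic energy between the separate, relaxed molecules of the two sides at ωB97X-D/def2-TZVP//B3LYP-D3(BJ)/def2-SVP in the gas phase. After that stands a reaction energy of -57.0 kcal/mol in electronic energy between the separate, relaxed molecules of the two sides at ωB97X-D/6-311+G(d,p)//B3LYP-D3(BJ)/def2-SVP in the gas phase. The last entry is a reaction energy of -65.1 kcal/mol in electronic energy between the separate, relaxed molecules of the two sides at M06-2X/6-31G(d)//B3LYP-D3(BJ)/def2-SVP in the gas phase.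

Last, the shifts of the barrier against the geometry's own level, starting with the dispersion term. At B3LYP-D3(BJ)/def2-SVP, in electronic energy, the D3(BJ) dispersion term lowers the barrier, counted from the separated molecules, by 7.4 kcal/mol. Then the new functional on the same basis set: in electronic energy in the gas phase, the change from B3LYP-D3(BJ)/def2-SVP to ωB97X-D/def2-SVP//B3LYP-D3(BJ)/def2-SVP raises the barrier, counted from the separated molecules, by 6.5 kcal/mol. Its next basis set: in electronic energy in the gas phase, the change from B3LYP-D3(BJ)/def2-SVP to ωB97X-D/def2-TZVP//B3LYP-D3(BJ)/def2-SVP raises the barrier, counted from the separated molecules, by 10.4 kcal/mol. Its remaining basis set: in electronic energy in the gas phase, the change from B3LYP-D3(BJ)/def2-SVP to ωB97X-D/6-311+G(d,p)//B3LYP-D3(BJ)/def2-SVP raises the barrier, counted from the separated molecules, by 9.1 kcal/mol. And the final level: in electronic energy in the gas phase, the change from B3LYP-D3(BJ)/def2-SVP to M06-2X/6-31G(d)//B3LYP-D3(BJ)/def2-SVP raises the barrier, counted from the separated molecules, by 5.6 kcal/mol.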